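`c1cc(N2[CH2:8][CH:9]=[CH:5][CH2:7]2)ccn1`

The nitrogen of the five-membered ring carries a pyridine ring, attached through the carbon opposite the pyridine nitrogen. The two ring carbons beside the ring nitrogen, C7 and C8, each bear a hydrogen that will leave: H7 on C7 and H8 on C8. Between them stand C9 and C5, joined by the one carbon-carbon double bond of the ring. As drawn, the reaction is `c1cc(N2[CH2:8][CH:9]=[CH:5][CH2:7]2)ccn1>>c1cc(-n2[cH:8][cH:9][cH:5][cH:7]2)ccn1.[H][H]`. The step drawn here, read from left to right, is a loss of dihydrogen from a five-membered ring (a 1,4-elimination across the ring). The bonds H8-C8 and C7-H7 break and H8-H7 forms. C8-C9 and C5-C7 each rise to a double bond, and C9-C5 drops to a single bond.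

The forecaster reasoned that both carbon-hydrogen bonds must stretch before the hydrogen-hydrogen bond is made. It thought that the gain from the new pyrrole ring would be only partly developed at the saddle point. The nitrogen lone pair was expected to help slightly, and the pyridine ring was expected to reduce that help. The forecaster expected a barrier somewhat above that of an all-carbon ring. For the overall balance, forming the pyrrole ring should be a real gain. The forecaster judged the pyrrole nitrogen a weaker donor to the pyridine ring than the amine nitrogen of the reactant. It also expected two strong carbon-hydrogen bonds to be exchanged for one hydrogen-hydrogen bond and a weaker pi system. The forecaster expected the balance to lie on the uphill side.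

For the energies that come next, energies are given in electronic energy at ωB97M-V/def2-TZVP//B3LYP-D3(BJ)/def2-SVP in the gas phase, unless something else is named, and a barrier is counted from the reactant at its lowest located minimum. For this saddle point the calculation finds a barrier in electronic energy above the reactant at its lowest located minimum at ωB97M-V/def2-TZVP//B3LYP-D3(BJ)/def2-SVP in the gas phase that comes to 57.9 kcal/mol. The blind forecast of 50.0 kcal/mol for the barrier in electronic energy above the reactant at its lowest located minimum at ωB97M-V/def2-TZVP//B3LYP-D3(BJ)/def2-SVP in the gas phase was 7.9 kcal/mol too low. Counting from the other starting point yields a barrier in electronic energy above the minimum at the reactant end of the path at ωB97M-V/def2-TZVP//B3LYP-D3(BJ)/def2-SVP in the gas phase that comes to 57.9 kcal/mol.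

The choice of functional and basis set comes next. Keeping the structures of the saddle point and of the minima on both sides as B3LYP-D3(BJ)/def2-SVP gave them, the barrier in electronic energy above the reactant at its lowest located minimum in the gas phase is 56.4 kcal/mol at B3LYP-D3(BJ)/def2-SVP, 59.3 kcal/mol at M06-2X/def2-TZVP, 60.0 kcal/mol at ωB97X-D/6-311+G(d,p), 60.3 kcal/mol at ωB97X-D/def2-SVP and 57.9 kcal/mol at ωB97M-V/def2-TZVP. Shift by shift, set against B3LYP-D3(BJ)/def2-SVP, M06-2X/def2-TZVP//B3LYP-D3(BJ)/def2-SVP raises the barrier, counted from the reactant at its lowest located minimum, by 2.9 kcal/mol, both in electronic energy in the gas phase. In the same way, set against B3LYP-D3(BJ)/def2-SVP, ωB97X-D/6-311+G(d,p)//B3LYP-D3(BJ)/def2-SVP raises the barrier, counted from the reactant at its lowest located minimum, by 3.6 kcal/mol, both in electronic energy in the gas phase. Likewise, set against B3LYP-D3(BJ)/def2-SVP, ωB97X-D/def2-SVP//B3LYP-D3(BJ)/def2-SVP raises the barrier, counted from the reactant at its lowest located minimum, by 3.9 kcal/mol, both in electronic energy in the gas phase.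

Solvent enters last. Going from the gas phase to a conductor-like polarizable continuum model of acetonitrile at B3LYP-D3(BJ)/def2-SVP, in electronic energy, moves the barrier, counted from the reactant at its lowest located minimum, by 0.3 kcal/mol, which counts as about the same. Likewise, going from the gas phase to the SMD (solvation model based on density) continuum model of acetonitrile at B3LYP-D3(BJ)/def2-SVP, in electronic energy, moves the barrier, counted from the reactant at its lowest located minimum, by 0.5 kcal/mol, which counts as about the same. The other solvent comes next: going from the gas phase to a conductor-like polarizable continuum model of toluene at B3LYP-D3(BJ)/def2-SVP, in electronic energy, moves the barrier, counted from the reactant at its lowest located minimum, by 0.1 kcal/mol, which counts as about the same. Equally, going from the gas phase to the SMD (solvation model based on density) continuum model of toluene at B3LYP-D3(BJ)/def2-SVP, in electronic energy, moves the barrier, counted from the reactant at its lowest located minimum, by 0.6 kcal/mol, which counts as about the same.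

The step ends with a reaction energy in electronic energy between the minima at the two ends of the path at ωB97M-V/def2-TZVP//B3LYP-D3(BJ)/def2-SVP in the gas phase that comes to 12.5 kcal/mol. The path also has a reaction energy in electronic energy between the minima at the two ends of the path at B3LYP-D3(BJ)/def2-SVP in the gas phase that comes to 12.0 kcal/mol. The products show a reaction energy in electronic energy between the separate, relaxed molecules of the two sides at ωB97M-V/def2-TZVP//B3LYP-D3(BJ)/def2-SVP in the gas phase that comes to 13.9 kcal/mol. The blind forecast of 4.0 kcal/mol for the reaction energy in electronic energy between the separate, relaxed molecules of the two sides at ωB97M-V/def2-TZVP//B3LYP-D3(BJ)/def2-SVP in the gas phase was 9.9 kcal/mol too low.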